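Two sigma bonds have to be made in this cycloaddition, and the atom labels tell which. The diene `C[C:1](=[CH2:8])[C:3](F)=[CH2:5]` carries a methyl group on C1 and a fluorine on C3, with the methylene ends C8 and C5. The aldehyde `FC(F)(F)[CH:7]=[O:2]` offers its carbonyl carbon C7, which bears the trifluoromethyl group, and its oxygen O2. In one orientation, C5-C7 forms and C8-O2 forms, giving `C[C:1]1=[C:3](F)[CH2:5][C@H:7](C(F)(F)F)[O:2][CH2:8]1`. In the other, C8-C7 forms and C5-O2 forms, giving `C[C:1]1=[C:3](F)[CH2:5][O:2][C@H:7](C(F)(F)F)[CH2:8]1`. In both, the drawn structures show the central diene bond becoming a double bond, while the two terminal diene bonds and C7-O2 become single bonds. Each product is a six-membered ring containing one oxygen.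

Each orientation is reached by an endo and an exo approach, which gives four paths. Path 3 (endo) and path 4 (exo) join C5 to C7; path 1 (endo) and path 2 (exo) join C8 to C7. In every case the reacting atoms form a ring of six atoms at the transition state. Which of the two new bonds has come further at each saddle point? How high is each barrier? Does the reaction energy go along with it?

On conventions, charges are IAO charges and bond orders are Wiberg bond orders in the IAO basis, at B3LYP-D3(BJ)/def2-SVP. The optimised saddle point of path 3 has lengths of 1.97 Å for C5-C7 and 2.20 Å for C8-O2 at the transition state of path 3, and at the transition state of path 3, C8-O2 is less advanced than C5-C7. The polarisation there appears as C5 with a charge of -0.33 e at the transition state of path 3, C8 with a charge of -0.15 e and O2 with a charge of -0.46 e. As to its place along the path, the transition state of path 3 is early. The exo partner shows lengths of 2.04 Å for C5-C7 and 2.13 Å for C8-O2 at the transition state of path 4; at the transition state of path 4, C5-C7 is further along than C8-O2, and the transition state of path 4 is early.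

Turning to the other orientation, the endo saddle point has lengths of 1.95 Å for C8-C7 and 2.20 Å for C5-O2 at the transition state of path 1, and at the transition state of path 1, C8-C7 is further along than C5-O2. The methylene ends carry C8 with a charge of -0.28 e at the transition state of path 1 and C5 with a charge of -0.19 e, with O2 with a charge of -0.45 e. Here too the transition state of path 1 is early. The exo structure comes with lengths of 2.02 Å for C8-C7 and 2.11 Å for C5-O2 at the transition state of path 2; C8-C7 is further along than C5-O2 at the transition state of path 2, and the transition state of path 2 is central.

The energies need a common reference: the level is ωB97M-V/def2-TZVP//B3LYP-D3(BJ)/def2-SVP in the gas phase and the energies are given in electronic energy, unless something else is named; a barrier is counted from the separated molecules. Path 3 has a barrier of 15.7 kcal/mol in electronic energy above the separated molecules at ωB97M-V/def2-TZVP//B3LYP-D3(BJ)/def2-SVP in the gas phase on path 3. Path 4 comes to a barrier of 17.0 kcal/mol in electronic energy above the separated molecules at ωB97M-V/def2-TZVP//B3LYP-D3(BJ)/def2-SVP in the gas phase on path 4. Path 1 shows a barrier of 18.0 kcal/mol in electronic energy above the separated molecules at ωB97M-V/def2-TZVP//B3LYP-D3(BJ)/def2-SVP in the gas phase on path 1. For the remaining pair of the second orientation, the barrier in electronic energy above the separated molecules at ωB97M-V/def2-TZVP//B3LYP-D3(BJ)/def2-SVP in the gas phase on path 2, 19.5 kcal/mol, is higher than that on path 1, 18.0 kcal/mol. Across the four, the calculation gives a range of 3.8 kcal/mol between the lowest and the highest value of the barrier in electronic energy above the separated molecules at ωB97M-V/def2-TZVP//B3LYP-D3(BJ)/def2-SVP in the gas phase in the series.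

The verdict is limited to what was computed: path 3 is favoured over path 4, of the paths computed. Between these two approaches, going from path 4 to path 3 lowers the barrier in electronic energy above the separated molecules at ωB97M-V/def2-TZVP//B3LYP-D3(BJ)/def2-SVP in the gas phase by 1.3 kcal/mol, from 17.0 kcal/mol to 15.7 kcal/mol. Between the two endo approaches, which differ in orientation, going from path 1 to path 3 lowers the barrier in electronic energy above the separated molecules at ωB97M-V/def2-TZVP//B3LYP-D3(BJ)/def2-SVP in the gas phase by 2.3 kcal/mol, from 18.0 kcal/mol to 15.7 kcal/mol.

The reaction energies remain to be set side by side; in rising order of the reaction energy in electronic energy between the separate, relaxed molecules of the two sides at ωB97M-V/def2-TZVP//B3LYP-D3(BJ)/def2-SVP in the gas phase: path 3, -36.0 kcal/mol, and path 4, -36.0 kcal/mol, about the same; path 1, -34.9 kcal/mol, and path 2, -34.9 kcal/mol, about the same. Does the reaction energy go along with the barrier here? Among the four paths, in every pair that differs in both, the lower barrier in electronic energy above the separated molecules at ωB97M-V/def2-TZVP//B3LYP-D3(BJ)/def2-SVP in the gas phase goes with the lower reaction energy between the separate, relaxed molecules of the two sides; in two further pairs the barrier differs though the reaction energy does not.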